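`c1ccc([C@@H:9]([CH3:8])[O:1][CH:5]=[O:6])nc1>>c1ccc([CH:9]=[CH2:8])nc1.[O:1]=[CH:5][OH:6]`

`Fc1ccccc1[C@@H:9]([CH3:8])[O:1][CH:5]=[O:6]>>Fc1ccccc1[CH:9]=[CH2:8].[O:1]=[CH:5][OH:6]`

Each of the two reactions drawn here, read from left to right, is an ester pyrolysis (syn elimination of an acid from a carboxylic or carbonic ester).

One group separates the two structures, and it is the group on C9. The 2-pyridyl member has a pyridine ring there, joined through the ring carbon next to the nitrogen; the 2-fluorophenyl member has a benzene ring there, with fluorine on the ring carbon next to the point of attachment. Each molecule is a formate ester of a secondary alcohol: C9 carries that ring, the methyl carbon C8, a hydrogen and the ester oxygen O1, and O1 is joined to the formyl carbon C5, which holds the carbonyl oxygen O6. The bond changes are the same in both members. H8-C8 breaks, H8-O6 forms and C9-O1 breaks. C8-C9 rises to a double bond, O1-C5 rises to a double bond, and C5-O6 drops to a single bond. The reacting atoms form a ring of six atoms at the transition state. The changed group stands directly on C9, an atom that loses a bond. The products are formic acid and an alkene, in which C8 and C9 make up a vinyl group on the ring of each member.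

Gaps of 1.0 kcal/mol or less are left uncalled; one set of geometries, from B3LYP-D3(BJ)/def2-SVP, serves both levels; electronic energy and the gas phase hold for every barrier here; the two barriers have one kind of zero: the reactant at its lowest located minimum.

The 2-pyridyl member's barrier stands at 44.2 kcal/mol and the 2-fluorophenyl member's at 43.5 kcal/mol at B3LYP-D3(BJ)/def2-SVP; at 0.7 kcal/mol apart the two are too close to call.

At B3LYP-D3(BJ)/def2-TZVP the barrier is 43.0 kcal/mol for the 2-pyridyl member and 41.8 kcal/mol for the 2-fluorophenyl member; the gap is 1.2 kcal/mol, and the lower barrier is the 2-fluorophenyl member's.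

Between B3LYP-D3(BJ)/def2-SVP and B3LYP-D3(BJ)/def2-TZVP the two barriers move by -1.2 kcal/mol (the 2-pyridyl member) and -1.7 kcal/mol (the 2-fluorophenyl member); the 2-fluorophenyl member's barrier less the 2-pyridyl member's makes a gap of -0.7 kcal/mol before the change and of -1.2 kcal/mol after, a move of 0.5 kcal/mol.

Taking the counted pairs of the class together, 157 pairs of 169 reactions, a barrier's move has a median size of 1.2 kcal/mol, a gap's move one of 0.5 kcal/mol, and eight of ten gaps move by no more than 1.2 kcal/mol; 105 of the pairs have a gap that is called at B3LYP-D3(BJ)/def2-SVP: at B3LYP-D3(BJ)/def2-TZVP the order is kept in 94 of these, turned round in none and too close to call in 11; this pair is among those counted.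

Where a further pair of the class comes in, the estimate of the gap at B3LYP-D3(BJ)/def2-TZVP is the gap at B3LYP-D3(BJ)/def2-SVP, to within 1.2 kcal/mol in eight cases of ten; a barrier by itself moves by 1.2 kcal/mol in the median, at least twice as far as a gap (0.5 kcal/mol); the 1.2 kcal/mol comes from the spread of the gaps' moves and holds nothing of the error of either level.

For this pair the gap's move is 0.5 kcal/mol: within the 1.2 kcal/mol of eight in ten; and an order that cannot be called at B3LYP-D3(BJ)/def2-SVP is called at B3LYP-D3(BJ)/def2-TZVP: the lower barrier is the 2-fluorophenyl member's.

How often such an estimate holds was counted on some computed cases of the class; for further cases it may hold less often.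

On the same geometries the more reliable ωB97M-V/def2-TZVP gives barriers of 50.3 kcal/mol for the 2-pyridyl member and 49.6 kcal/mol for the 2-fluorophenyl member.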